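`[O:3]([C@@H:7]1[CH2:6][C@@H:5]([CH2:9][CH2:1][C@H:4]1[NH:8]Cc1cc2OCCOc2cn1)[C:2](=O)Nc1cccc2ccc(C)nc21)C`

A: Three groups hang on the saturated ring: the amide carbonyl carbon C2 on C5, the methoxy oxygen O3 on C7, and the amine nitrogen N8 on C4. Here is the whole molecule: `[O:3]([C@@H:7]1[CH2:6][C@@H:5]([CH2:9][CH2:1][C@H:4]1[NH:8]Cc1cc2OCCOc2cn1)[C:2](=O)Nc1cccc2ccc(C)nc21)C`

B: What lies beyond those atoms?

A: The carbonyl at C2 leads through an amide nitrogen to a methylquinoline. N8 bears a methylene that leads to a pyridine fused to a dioxane ring. O3 ends in a methyl group.

B: And what moves?

A: The atoms C7-C6-C5-C9-C1-C4, with C4 bonded back to C7. C6, C1 and C9 are methylene carbons, and C4 and C7 are neighbours, each with its own group.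

The motion is a cyclohexane ring moving out of its chair.

B: Where do your figures come from?

A: Both geometries and energies were taken from OrbMol v2, which is a neural network potential.

B: The drawing fixes the configuration at C5, C7 and C4, yet it leaves the ring shape open. In which chair does the ring begin, with each group placed how?

A: The chair is the one in which O3 on C7 is equatorial, C2 on C5 is equatorial and N8 on C4 is equatorial.

B: What shape does it reach?

A: From the chair the ring goes over to a twist-boat.

B: How deep is the ring folded at each point along the way?

A: In the chair the total pucker of the ring is 0.58 Å, at the saddle point 0.60 Å, in the twist-boat 0.79 Å.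

B: And how much energy does the motion take?

A: Barriers start from the starting minimum, as gas-phase electronic energy, except where stated. The motion out of the chair carries a barrier of 10.8 kcal/mol in electronic energy. One starting conformer stands behind the barrier. Alongside that stands a barrier of 11.1 kcal/mol in free energy at 298 K, Grimme's treatment of low modes. The potential approximates ωB97M-V in def2-TZVPD.

B: Where does the twist-boat lie against the chair?

A: The step ends 6.1 kcal/mol above its start in electronic energy. In free energy at 298 K, end minus start is 5.7 kcal/mol.

B: What holds the ring in the twist-boat?

A: The twist-boat has a barrier of 4.7 kcal/mol in electronic energy for the way back. The step stops before the inverted chair, which was left out.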